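`[F:7][C:1][F:5].CC(C)[C:3]#[C:8]c1ccccc1`

Groups on the reacting atoms, as drawn: C1 carries two fluorines, F7 and F5, and nothing else; C3 carries an isopropyl group, bonded through its central carbon; C8 carries a phenyl ring, bonded directly. C3 and C8 are joined to each other by a triple bond, and neither bears a hydrogen. Next to C3 stands a carbon with two methyl groups and one hydrogen on it. Next to C8 stands a carbon of the phenyl ring. That ring has six carbons. With labels, the whole step is `[F:7][C:1][F:5].CC(C)[C:3]#[C:8]c1ccccc1>>CC(C)[C:3]1=[C:8](c2ccccc2)[C@:1]1([F:7])[F:5]`. The step drawn here, read from left to right, is an addition of a singlet carbene to an alkyne (a cyclopropene forms).

Now the partners one at a time. The carbene has three atoms in all, and C1 is drawn with two bonds only, to F7 and F5, with no formal charge. The alkyne bears different groups on its two triple-bonded carbons, so C3 and C8 are two distinct ends, and the new bonds to them are two distinct bonds.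

What has to happen, reading from left to right: two bonds form in this step, C1-C3 and C1-C8, and both end on the same carbon, C1. Between the two alkyne carbons, C3-C8 is drawn triple on the left and double on the right. No bond is drawn as breaking, and every atom of both partners stands in the product. The product's ring has three atoms, and one double bond lies inside that ring.

Counting neighbours gives a quick check on the drawing. C1 goes from two neighbours to four: F7, F5, C3 and C8. C3 goes from two neighbours to three: the central carbon of the isopropyl group, C8 and C1. C8 also goes from two to three: the phenyl carbon, C3 and C1. F7 and F5 stay on C1, each drawn with a single bond on both sides of the arrow. The isopropyl group stays on C3 and the phenyl ring stays on C8, and in the product these two groups stand on the ring's double bond.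

At B3LYP-D3(BJ)/def2-SVP in the gas phase: electronic energies, counted from the complex of the two partners; a bond's progress is the share made of its change in Wiberg bond order between the path's two ends. The barrier comes to 4.6 kcal/mol, the reaction energy to -51.5 kcal/mol. The saddle point in numbers: C1-C3 2.07 Å (bond order 0.33) and C1-C8 2.51 Å (bond order 0.23). There the two forming bonds have come 26% of their way on the mean; in its class, 141 steps computed alike, the median is 26% and eight of ten lie between 19% and 36%: this step lies inside that span. Of these steps the half with a reaction energy of -64.2 kcal/mol or under has its saddle points at a median of 25%, the other half at 31%: in this class the bonds have come less far at the saddle points of the more downhill steps; this step is of the less downhill half. Three classes computed alike, in the order of their median reaction energies, each with that median and with the median of how far the bonds have come at its saddle points: this step's class, 141 steps: -64.2 kcal/mol, 26%; a propargyl Claisen-type [3,3]-sigmatropic rearrangement to an allene, 150 steps: -23.1 kcal/mol, 39%; a loss of carbon dioxide from a 1,3,4-oxadiazol-2(3H)-one to a nitrile imine, 88 steps: +38.3 kcal/mol, 70%. In this step's class the bonds have come within 10 points of the class's median in eight of ten or more of the steps: so much to allow for on a next step of the class; less far the more downhill that next step is.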